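Two bonds have to be made in `C[C:6]1=[N+:5]([O-:8])CCC1.C/[CH:4]=[CH:9]\C(F)(F)F>>C[C@@:6]12CCC[N:5]1[O:8][C@H:4](C)[C@@H:9]2C(F)(F)F`, C6-C9 and O8-C4. None has to be broken outright: C6-N5 drops to a single bond, and C9-C4 drops to a single bond.

The step drawn here, read from left to right, is a 1,3-dipolar cycloaddition of a nitrone to an alkene.

On the left stands the nitrone `C[C:6]1=[N+:5]([O-:8])CCC1`, a ring of five atoms. In it C6 carries a methyl group and is double-bonded to N5, N5 carries the formal positive charge, and O8, bound to N5, carries the formal negative one. The alkene `C/[CH:4]=[CH:9]\C(F)(F)F` joins C9, which bears the trifluoromethyl group, to C4, which bears a methyl group, through a double bond. C6 therefore meets the carbon with the trifluoromethyl group, and O8 the carbon with the methyl group. A new ring closes through N5, O8, C4, C9 and C6, and it shares C6-N5 with the old ring, as in the product `C[C@H]1ON2CCC[C@@]2(C)[C@H]1C(F)(F)F`. The transition state on this path has the endo shape.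

For the energies and bond orders that come now, one convention holds. Unless something else is named, barriers are counted from the complex of the two partners and given in electronic energy, in the gas phase, at B3LYP-D3(BJ)/def2-SVP. By bond order is meant the Wiberg bond order in the IAO basis.

The atoms to watch are the pairs that the new bonds join, C6 with C9 and O8 with C4. How far apart do they stand near the start of the stretch of the path in which the bonds change? 2% of the way along the stretch of the path in which the bonds change, the electronic energy at B3LYP-D3(BJ)/def2-SVP in the gas phase lies 4.6 kcal/mol above the complex of the two partners; C6-C9 measures 2.78 Å (bond order 0.04), O8-C4 measures 2.46 Å (0.08).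

Next comes the transition state of this step. How high is the barrier? The calculation finds a 16.3 kcal/mol barrier at B3LYP-D3(BJ)/def2-SVP in the gas phase, in electronic energy, above the complex of the two partners. Beside it stands an 18.5 kcal/mol barrier at ωB97M-V/def2-TZVP//B3LYP-D3(BJ)/def2-SVP in the gas phase, in electronic energy, above the complex of the two partners.

The same transition state can also be placed along the path. Where does it lie? The transition state comes at 55% of the stretch of the path in which the bonds change. How far have C6-C9 and O8-C4 come there by bond order? The two forming bonds have made 44% of their change in bond order at the transition state, on average: by that measure (under 40% early, over 60% late) it is central; where it lies on the way, in per cent of the stretch, is another measure. The path runs in one stage.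

One further point of the path holds the same two pairs of atoms, C6 with C9 and O8 with C4. What do C6-C9 and O8-C4 look like at the close of the stretch? 100% of the way along the stretch of the path in which the bonds change, the electronic energy at B3LYP-D3(BJ)/def2-SVP in the gas phase lies 5.1 kcal/mol below the complex of the two partners; C6-C9 measures 1.72 Å (bond order 0.87), O8-C4 measures 1.48 Å (0.90). At 100% of that stretch the path is not yet at its end: the energy there lies 6.3 kcal/mol above the minimum at the product end of the path. In the calculation, the step has a reaction energy of -11.4 kcal/mol at B3LYP-D3(BJ)/def2-SVP in the gas phase, in electronic energy, between the minima at the two ends of the path.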